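Take nothing on trust, and begin at the reactant end of the path, with the structures as drawn: `C[C:1](C)=[N+:3]=[N-:6].C[C:4]#[C:5]c1cccnc1>>C[C:1]1(C)[N:3]=[N:6][C:5](c2cccnc2)=[C:4]1C`.

Two separate molecules stand on the left. In the first, C1 carries two methyl groups and a double bond to N3, and N3 has a double bond to N6; N3 bears the formal positive charge and N6 the formal negative one. In the second, C4 and C5 share a triple bond, C4 carries a methyl group, and C5 carries a pyridine ring through one of its carbons.

As drawn, from left to right, this step is a 1,3-dipolar cycloaddition of a diazo compound to an alkyne.

Now check what the drawing demands. Two bonds form, C1-C4 and N6-C5. C1-N3 drops to a single bond. C4-C5 is drawn triple on the left and double on the right. The ring of the right-hand molecule holds five atoms, in the sequence C1, N3, N6, C5, C4. The two methyl groups stay on C1, the methyl group stays on C4, and the pyridine ring stays on C5. These drawings say nothing of what the change costs, or of where on the way the energy peaks. A sceptic fixes the terms of any answer in advance. Unless the sentence names something else, read every energy as electronic energy at B3LYP-D3(BJ)/def2-SVP in the gas phase and every barrier as measured from the complex of the two partners. The bond orders are of Wiberg's kind, in the IAO basis and the charges are IAO charges.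

Start with the two pairs of atoms that the new bonds join. What separates C1 from C4, and N6 from C5, at the opening of the stretch in which the bonds change? The point at 2% of the stretch of the path in which the bonds change has an electronic energy at B3LYP-D3(BJ)/def2-SVP in the gas phase of 11.6 kcal/mol above the complex of the two partners, with 2.67 Å for C1-C4 (bond order 0.06), 2.64 Å for N6-C5 (0.05).

The next target is the summit of the climb. Where does the transition state lie? The transition state is reached at 31% of the stretch of the path in which the bonds change. How far have the bond changes come there? Judged by how far the bond changes have come at the transition state, 24% on average (under 40% early, over 60% late), the transition state is early; the per cent of the stretch says where it lies on the way, which is another measure. And how high is it? The calculation gives a barrier of 17.6 kcal/mol at B3LYP-D3(BJ)/def2-SVP in the gas phase, in electronic energy, above the complex of the two partners. Beside that figure stands a barrier of 18.9 kcal/mol at ωB97M-V/def2-TZVP//B3LYP-D3(BJ)/def2-SVP in the gas phase, in electronic energy, above the complex of the two partners. The path has a single stage.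

Back to the two new bonds. How do C1-C4 and N6-C5 stand once the stretch is almost run? The point at 97% of the stretch of the path in which the bonds change has an electronic energy at B3LYP-D3(BJ)/def2-SVP in the gas phase of 33.2 kcal/mol below the complex of the two partners, with 1.57 Å for C1-C4 (bond order 0.96), 1.58 Å for N6-C5 (0.96). At 97% of that stretch the path is not yet at its end: the energy there lies 15.8 kcal/mol above the minimum at the product end of the path. The calculation assigns the step a -49.0 kcal/mol reaction energy at B3LYP-D3(BJ)/def2-SVP in the gas phase, in electronic energy, between the minima at the two ends of the path.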